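A: Start from the drawing, `C1C[C@@H:7]([O:3][CH:9]=[CH2:2])[CH:6]=[CH:1]C1`. A cyclohexene ring carries a vinyloxy group on C7. C7 is the ring carbon next to the ring double bond C6-C1. O3 links C7 to the vinyl carbon C9, and C9 is doubly bonded to the terminal methylene C2.

B: And the other end of the arrow?

A: `C1C[CH:7]=[CH:6][C@@H:1]([CH2:2][CH:9]=[O:3])C1`. The side chain now hangs from C1 and ends in an aldehyde. C2-C1 forms and O3-C7 breaks. C9-O3 rises to a double bond, and C7-C6 rises to a double bond. C2-C9 drops to a single bond, and C6-C1 drops to a single bond. The reacting atoms make a ring of six atoms, in a chair shape.

B: What sits on those six atoms besides the ring itself?

A: Only hydrogens and the ring methylenes on C7 and C1. The forecaster reasoned that nothing on the vinyl or allyl carbons would polarize the transition state. It expected the barrier to be that of an unsubstituted allyl vinyl ether.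

B: What did it think about timing?

A: The forecaster argued that the developing carbonyl would support the oxygen as it lets go, so the cleavage should run in front of the bond making. The forecaster held that both changes would still pass over one saddle in a single smooth pass. It also expected an energy release from trading the bonds, which should pull the transition state toward the reactant side.

B: Then fix the conventions.

A: For the energies, barriers are counted from the minimum at the reactant end of the path; unless something else is named they are given in electronic energy, in the gas phase, at B3LYP-D3(BJ)/def2-SVP. For the bonds, by bond order is meant the Wiberg bond order in the IAO basis.

B: Go to the top of the path and look at the two bonds across the six-membered ring.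

A: 42% into the stretch of the path in which the bonds change, the electronic energy at B3LYP-D3(BJ)/def2-SVP in the gas phase stands at 27.9 kcal/mol above the minimum at the reactant end of the path; C2-C1 is 2.44 Å long (bond order 0.28), O3-C7 is 2.02 Å long (0.36).

B: So how high is the climb?

A: The calculation gives a barrier of 27.9 kcal/mol in electronic energy above the minimum at the reactant end of the path at B3LYP-D3(BJ)/def2-SVP in the gas phase. On the same geometry it gives a barrier of 34.2 kcal/mol in electronic energy above the minimum at the reactant end of the path at ωB97M-V/def2-TZVP//B3LYP-D3(BJ)/def2-SVP in the gas phase.

B: And against what was guessed?

A: On the height, the blind forecast of 28.0 kcal/mol for the barrier in electronic energy above the minimum at the reactant end of the path at B3LYP-D3(BJ)/def2-SVP in the gas phase came out 0.1 kcal/mol too high, which counts as a hit.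

B: Where does that summit lie among the bond changes?

A: On the position, the blind forecast that the transition state would be early does not hold: judged by how far the bond changes have come, the transition state is central.

B: Which of the two bonds moves when?

A: Each has its own mark: O3-C7 is half changed at 35% of the stretch of the path in which the bonds change, and C2-C1 is half changed at 59% of that stretch. On the sequence, the blind forecast that O3-C7 would change before C2-C1 along the path holds: along the path O3-C7 changes before C2-C1.

B: Now the far end. I want to see the new carbon-carbon contact and the distance between oxygen and its old partner.

A: 96% into the stretch of the path in which the bonds change, the electronic energy at B3LYP-D3(BJ)/def2-SVP in the gas phase stands at 0.8 kcal/mol above the minimum at the reactant end of the path; C2-C1 is 1.73 Å long (bond order 0.87), O3-C7 is 2.47 Å long (0.03).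

B: Is there any stop on the way between those two points?

A: On the shape of the path, the blind forecast that the path would run in one stage holds: the path has a single stage.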